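Notes to self, reading the drawing of `C[N:3]1C[CH:6]1[O:9][C:5](N)=O>>C[N:3](C[CH:6]=[O:9])[C:5](N)=O`: N3 sits in a three-membered ring and carries a methyl group, C6 is the ring carbon with one hydrogen and O9 on it, and C5 is a carbamate carbon with an amino group and a carbonyl oxygen on it.

A carbon-nitrogen bond forms, a carbon-nitrogen bond breaks, a carbon-oxygen bond breaks and a carbon-oxygen single bond becomes a double bond: this step and the other members of its class, steps that start from one molecule, taken from two public data sets and computed anew, share this pattern of bonds. Membership goes by the changing bonds and by which of them share an atom, not by what else the molecule bears; the largest member has 10 non-hydrogen atoms.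

The reactant is an aziridine: a methylene carbon closes the ring between N3 and C6. O9 is the link from that ring to C5, and the ring nitrogen has no bond to C5 as drawn. N3-C5 forms, which ties the ring nitrogen to the carbonyl carbon. C5-O9 breaks, which takes the carbamate carbon off its ester oxygen. N3-C6 breaks, which opens the ring at the carbon bearing O9. C6-O9 rises to a double bond. At the saddle point the reacting atoms N3, C5, O9 and C6 form a ring of four atoms. New in the product are a urea unit at C5, whose two nitrogens are the amino group and N3, and an aldehyde at C6, with O9 as its carbonyl oxygen.

Both barriers are electronic energies in the gas phase, counted from the minimum at the reactant end of the path, on geometries from B3LYP-D3(BJ)/def2-SVP. At B3LYP-D3(BJ)/def2-SVP this step's barrier is 43.1 kcal/mol, at ωB97M-V/def2-TZVP 44.1 kcal/mol: a move by +1.0 kcal/mol. The 128 steps of its class computed alike show +1.0 kcal/mol in the median for that change, eight of ten between -1.4 kcal/mol and +4.9 kcal/mol: this step lies inside that span. A median move of +1.0 kcal/mol is less than the scatter around it: the allowance counts for more than the median; for a next step computed alike expect the barrier at ωB97M-V/def2-TZVP within 3.9 kcal/mol of its barrier at B3LYP-D3(BJ)/def2-SVP plus the class's median: it held in eight of ten or more of these steps. On this step itself the barrier at B3LYP-D3(BJ)/def2-SVP lies 1.0 kcal/mol from the one at ωB97M-V/def2-TZVP; the median added brings it to 44.1 kcal/mol, 0.0 kcal/mol away: within the allowance. This step belongs to the 128 steps counted.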